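Which way round does propyne add to this chlorophenyl azide, and how high is the barrier each way?

Let us begin with the two molecules as drawn, `Clc1cccc([N:5]=[N+:7]=[N-:2])c1` and `C[C:8]#[CH:1]`. In the azide, three nitrogens stand in a row. N5 carries the chlorophenyl ring, N7 stands in the middle with a formal positive charge, and N2 is the terminal nitrogen, with a formal negative charge and no group on it. The chlorine stands meta to the azide on the ring. In the alkyne, a triple bond joins C8 and C1. C8 carries the methyl group and C1 carries a hydrogen. So each partner has one end with a group on it and one end without.

These ends can meet in two ways. On the substituted carbon at substituted nitrogen path, the two substituted ends meet: N5-C8 forms and N2-C1 forms, as in `Clc1cccc([N:5]=[N+:7]=[N-:2])c1.C[C:8]#[CH:1]>>C[c:8]1[n:5](-c2cccc(Cl)c2)[n:7][n:2][cH:1]1`. On the substituted carbon at terminal nitrogen path, the alkyne is turned round: N5-C1 forms and N2-C8 forms, as in `Clc1cccc([N:5]=[N+:7]=[N-:2])c1.C[C:8]#[CH:1]>>C[c:8]1[n:2][n:7][n:5](-c2cccc(Cl)c2)[cH:1]1`. The two products are `C[c:8]1[cH:1][n:2][n:7][n:5]1-c1cccc(Cl)c1` and `C[c:8]1[cH:1][n:5](-c2cccc(Cl)c2)[n:7][n:2]1`, in that order. Both are triazoles, with a ring of five atoms made of the three nitrogens and the two former alkyne carbons. With N5-C8 in the ring, the methyl-bearing and aryl-bearing atoms are neighbours. With N5-C1 in the ring, C1 stands between them.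

What could one foresee from these drawings? The forecaster reasoned that the methyl group would put somewhat more orbital amplitude of the filled pi system on C1. It reasoned that the chloroaryl group would make N5 a slightly better acceptor, mistaking N5 for the electrophilic end, which in an azide is the terminal nitrogen, N2. On that premise, the forecaster thought that matching C1 to N5 would give a small bias toward the path with C8 at N2. The forecaster argued that the methyl group would have to pass close to the aryl ring if C8 approached N5. It expected this to add to the distortion of both fragments. The forecaster pictured an unobstructed approach with the methyl group facing the bare N2. The forecaster expected that the substituted carbon at terminal nitrogen path would have the lower barrier.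

The setting, unless another is named: electronic energy, ωB97M-V/def2-TZVP//B3LYP-D3(BJ)/def2-SVP, the gas phase, with a barrier measured from the separated molecules. Now the barriers. The blind forecast that the substituted carbon at terminal nitrogen path would have the lower barrier does not hold: the barrier in electronic energy above the separated molecules at ωB97M-V/def2-TZVP//B3LYP-D3(BJ)/def2-SVP in the gas phase on the substituted carbon at terminal nitrogen path, 20.8 kcal/mol, and that on the substituted carbon at substituted nitrogen path, 20.3 kcal/mol, are about the same.

Let us follow each path to its transition state, where the reacting atoms form a ring of five atoms, and look at the two new bonds one path at a time. N5-C8 at the transition state of the substituted carbon at substituted nitrogen path, 2.29 Å, is longer than N2-C1, 2.07 Å. N5-C1 at the transition state of the substituted carbon at terminal nitrogen path, 2.21 Å, is longer than N2-C8, 2.14 Å. The charges are IAO charges and the bond orders are of Wiberg's kind, in the IAO basis, at B3LYP-D3(BJ)/def2-SVP. How far have these bonds come? At the transition state of the substituted carbon at terminal nitrogen path, N2-C8 and N5-C1 are about equally far along, and the transition state is early in both paths.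

Back to the heights of the two saddle points. The barrier in electronic energy above the separated molecules at ωB97M-V/def2-TZVP//B3LYP-D3(BJ)/def2-SVP in the gas phase of the substituted carbon at substituted nitrogen path and that of the substituted carbon at terminal nitrogen path lie 0.5 kcal/mol apart, which counts as about the same. The substituted carbon at substituted nitrogen path and the substituted carbon at terminal nitrogen path lie too close to name a winner.

What about the charges on the reacting atoms? At the terminal nitrogen, the charge on N2 at the transition state of the substituted carbon at terminal nitrogen path, -0.15 e, and that at the transition state of the substituted carbon at substituted nitrogen path, -0.13 e, are about the same. The remaining atoms of the new ring that take part show N5 with a charge of -0.20 e at the transition state of the substituted carbon at substituted nitrogen path, C8 with a charge of 0.02 e and C1 with a charge of -0.22 e. Across the fork, the same atoms show N5 with a charge of -0.18 e at the transition state of the substituted carbon at terminal nitrogen path, C8 with a charge of -0.02 e and C1 with a charge of -0.19 e.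

And the two triazoles themselves? The reaction energy in electronic energy between the separate, relaxed molecules of the two sides at ωB97M-V/def2-TZVP//B3LYP-D3(BJ)/def2-SVP in the gas phase on the substituted carbon at terminal nitrogen path, -70.7 kcal/mol, and that on the substituted carbon at substituted nitrogen path, -70.1 kcal/mol, are about the same. One more comparison remains, and you can set it beside the barriers we began with: the barrier in electronic energy above the separated molecules at B3LYP-D3(BJ)/def2-SVP in the gas phase on the substituted carbon at terminal nitrogen path, 15.0 kcal/mol, and that on the substituted carbon at substituted nitrogen path, 14.3 kcal/mol, are about the same.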